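In `O=CN[CH:2](O)[CH2:5][NH2:9]>>[NH2+:9]=[CH-:5].O=CN[CH2:2]O`, the reactant `[NH2:9][CH2:5][CH:2](O)NC=O` has C2 and C5 joined by a single bond: C2 carries a hydroxyl group, a formylamino group and one hydrogen, and C5 carries the amino group of N9 and two hydrogens, one of which is H5. A carbon-hydrogen bond forms, a carbon-carbon bond breaks, a carbon-hydrogen bond breaks and a carbon-nitrogen single bond becomes a double bond: this step and the other members of its class, steps that start from one molecule, taken from two public data sets and computed anew, share this pattern of bonds. The class takes in which changing bonds share an atom and leaves out all else in a structure; in size the members go up to 10 non-hydrogen atoms.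

The reactant is one neutral molecule, and the product side holds two: one with a single carbon, the other with two carbons. The formyl carbon stands two bonds from C2, on the nitrogen attached to it. Three of the four changing bonds end on C5, and two end on C2. H5 ends up on C2: the C5-H5 bond breaks and the C2-H5 bond forms. The C2-C5 bond breaks in the same step, and the one molecule comes apart at that point. At the saddle point C2, C5 and H5 form a ring of three atoms, and N9 lies outside it. In `[CH-:5]=[NH2+:9]` the C5-N9 bond rises to a double bond, with a formal negative charge on C5, which now bears one hydrogen, and a formal positive charge on N9, which bears two. In `O=CN[CH2:2]O` the former H5 stands on C2 where C5 stood, and C2 bears two hydrogens.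

In this class one molecule passes through the saddle point; its barriers here are measured from the minimum at the reactant end of the path, at B3LYP-D3(BJ)/def2-SVP, on that level's own geometries and harmonic frequencies, the gas ideal at 1 atm, 298.15 K. To the electronic barrier are added the changes in zero-point energy and thermal enthalpy and the entropy term, which is minus the temperature times the change in entropy. -5.5 kcal/mol: that is the correction of this step, whose barrier is 76.5 kcal/mol in electronic energy and 71.0 kcal/mol in free energy. By itself the entropy term is -1.1 kcal/mol: on one molecule's way to the saddle point, translation and nearly all rotation stay as they were. In the 89 steps counted for this class the median correction is -5.5 kcal/mol, four in five from -6.4 kcal/mol to -4.3 kcal/mol; this step's correction lies inside that range. To estimate a further step of this class, take 5.5 kcal/mol off its electronic barrier and expect to be within 1.2 kcal/mol, as for at least four in five counted steps. Here: 76.5 kcal/mol less 5.5 kcal/mol leaves 71.0 kcal/mol, against 71.0 kcal/mol computed: 0.0 kcal/mol apart, inside the margin. B3LYP-D3(BJ)/def2-SVP puts this step's electronic barrier too low: on the same geometries ωB97M-V/def2-TZVP gives 84.7 kcal/mol.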